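The bonds to be made and broken are named by the atom labels of the step `FC(F)(F)[C:7]#[N+:4][O-:1].C1COC([C:5]#[N:3])O1>>FC(F)(F)[c:7]1[n:4][o:1][c:5](C2OCCO2)[n:3]1`. The step drawn here, read from left to right, is a 1,3-dipolar cycloaddition of a nitrile oxide to a cyano group. On the left stands `FC(F)(F)[C:7]#[N+:4][O-:1]`, trifluoroacetonitrile oxide: C7 carries the trifluoromethyl group and is triply bonded to N4, which bears a formal positive charge, and N4 is bonded to O1, which bears a formal negative charge. Its partner, `C1COC([C:5]#[N:3])O1`, is a dioxolane, a saturated five-membered ring with two oxygens; the ring carbon between those oxygens carries the cyano group, in which C5 is triply bonded to N3. The right side holds one molecule, `FC(F)(F)[c:7]1[n:4][o:1][c:5](C2OCCO2)[n:3]1`, an oxadiazole. Two bonds are new there: C7-N3 forms and O1-C5 forms. No drawn bond between labelled atoms is gone. C7-N4 and N3-C5, triple bonds on the left, are ring bonds on the right. The new five-membered ring runs through C7, N4, O1, C5 and N3, and it bears no formal charge. The comparison is of electronic energies in the gas phase; by reaction energy is meant the difference between the separate, relaxed molecules of the two sides; both levels are run on one set of geometries, from B3LYP-D3(BJ)/def2-SVP. From B3LYP-D3(BJ)/def2-SVP to B3LYP-D3(BJ)/def2-TZVP this step's reaction energy goes from -60.5 kcal/mol to -54.7 kcal/mol, a shift of +5.8 kcal/mol. Over 67 counted steps of this class, the same change of level shifts the reaction energy by +5.7 kcal/mol in the median, by +4.7 kcal/mol to +6.2 kcal/mol in eight of ten; not among those counted, this step lies inside that span. On a further step of the class, its reaction energy at B3LYP-D3(BJ)/def2-SVP plus 5.7 kcal/mol stands for the one at B3LYP-D3(BJ)/def2-TZVP, allowing 1.0 kcal/mol, that span's farthest reach from its median; the margin tells how well the one level can stand in for the other in this class, not how accurate either is. Worked on this step, -60.5 kcal/mol plus 5.7 kcal/mol makes -54.8 kcal/mol, where B3LYP-D3(BJ)/def2-TZVP gives -54.7 kcal/mol, a gap of 0.1 kcal/mol, inside the margin; without the median shift the two values lie 5.8 kcal/mol apart.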